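A: My notes give several numbers for the barrier of one and the same saddle point, so what does "the barrier" of this step actually mean?

B: Let us begin with the drawing: `CCC[C@@H:3]([CH:1]=[CH2:2])[S:7][C:4]#[N:5]>>CCC/[CH:3]=[CH:1]\[CH2:2][N:5]=[C:4]=[S:7]`. C3 carries a propyl chain, the sulfur S7 and the alkene carbon C1, while S7 also carries the cyano group, made of C4 and N5. C2 is the methylene end of the alkene. Reading across the arrow, the new bond N5-C2 forms and S7-C3 breaks, C3-C1 rises to a double bond, C1-C2 drops to a single bond, C4-N5 drops from a triple to a double bond, and C4-S7 rises to a double bond. At the transition state the reacting atoms form a ring of six atoms. As drawn, from left to right, this step is a [3,3]-sigmatropic rearrangement of an allylic cyanate or thiocyanate to an isocyanate or isothiocyanate.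

So two questions are open. How high is the climb to that saddle point? And how far does the figure move when we change the kind of energy, the method or the surroundings? A quoted barrier has to say what it belongs to, and we need one convention to start from. Here the level is ωB97M-V/def2-TZVP//B3LYP-D3(BJ)/def2-SVP in the gas phase, energies are told in electronic energy and a barrier is measured from the reactant at its lowest located minimum, save where something else is named. Starting there, the calculation gives a 26.4 kcal/mol barrier at ωB97M-V/def2-TZVP//B3LYP-D3(BJ)/def2-SVP in the gas phase, in electronic energy, above the reactant at its lowest located minimum.

Now walk through the kinds of energy, beginning from that bare electronic figure. Zero-point energy comes in first, and the climb comes out as a 26.2 kcal/mol barrier at ωB97M-V/def2-TZVP//B3LYP-D3(BJ)/def2-SVP in the gas phase, in electronic energy with zero-point energy, above the reactant at its lowest located minimum. The enthalpy of activation is the heat that must be taken up at constant pressure to bring the reactant to the transition state. For this step the quantity comes out as a 25.7 kcal/mol barrier at ωB97M-V/def2-TZVP//B3LYP-D3(BJ)/def2-SVP in the gas phase, in enthalpy, above the reactant at its lowest located minimum. The same move can be made at the level of the geometries, where going from electronic energy to enthalpy at B3LYP-D3(BJ)/def2-SVP in the gas phase moves the barrier, counted from the reactant at its lowest located minimum, by 0.7 kcal/mol: the two values count as about the same.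

Free energy is the next kind, and the harmonic treatment brings a 27.1 kcal/mol barrier at ωB97M-V/def2-TZVP//B3LYP-D3(BJ)/def2-SVP in the gas phase, in free energy (harmonic, 1 atm), above the reactant at its lowest located minimum. The other standard state comes in with a 27.1 kcal/mol barrier at ωB97M-V/def2-TZVP//B3LYP-D3(BJ)/def2-SVP in the gas phase, in free energy (harmonic, 1 M), above the reactant at its lowest located minimum. At the level of the geometries, going from electronic energy to free energy (harmonic, 1 atm) at B3LYP-D3(BJ)/def2-SVP in the gas phase moves the barrier, counted from the reactant at its lowest located minimum, by 0.7 kcal/mol: the two values count as about the same. With the low modes treated the other way, the calculation has a 26.7 kcal/mol barrier at ωB97M-V/def2-TZVP//B3LYP-D3(BJ)/def2-SVP in the gas phase, in free energy (low modes after Grimme, 1 atm), above the reactant at its lowest located minimum. The same treatment at the other standard state has a 26.7 kcal/mol barrier at ωB97M-V/def2-TZVP//B3LYP-D3(BJ)/def2-SVP in the gas phase, in free energy (low modes after Grimme, 1 M), above the reactant at its lowest located minimum.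

Now hold the structures still and change the method. Keeping the structures of the saddle point and of the minima on both sides as B3LYP-D3(BJ)/def2-SVP gave them, the barrier in electronic energy above the reactant at its lowest located minimum in the gas phase is 17.8 kcal/mol at B3LYP-D3(BJ)/def2-SVP, 16.4 kcal/mol at B3LYP-D3(BJ)/6-31G(d), 24.2 kcal/mol at M06-2X/6-31G(d), 25.9 kcal/mol at ωB97X-D/def2-TZVP and 26.4 kcal/mol at ωB97M-V/def2-TZVP. Each method also has its own shift against the level of the geometries. First, going from B3LYP-D3(BJ)/def2-SVP to B3LYP-D3(BJ)/6-31G(d)//B3LYP-D3(BJ)/def2-SVP, in electronic energy in the gas phase, lowers the barrier, counted from the reactant at its lowest located minimum, by 1.4 kcal/mol. Next, going from B3LYP-D3(BJ)/def2-SVP to M06-2X/6-31G(d)//B3LYP-D3(BJ)/def2-SVP, in electronic energy in the gas phase, raises the barrier, counted from the reactant at its lowest located minimum, by 6.4 kcal/mol. Then, going from B3LYP-D3(BJ)/def2-SVP to ωB97X-D/def2-TZVP//B3LYP-D3(BJ)/def2-SVP, in electronic energy in the gas phase, raises the barrier, counted from the reactant at its lowest located minimum, by 8.1 kcal/mol.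

Last come the surroundings, with two solvents, each in two continuum models. Going from the gas phase to a conductor-like polarizable continuum model of toluene at B3LYP-D3(BJ)/def2-SVP, in electronic energy, moves the barrier, counted from the reactant at its lowest located minimum, by 0.2 kcal/mol: the two values count as about the same. Beside it, going from the gas phase to the SMD (solvation model based on density) continuum model of toluene at B3LYP-D3(BJ)/def2-SVP, in electronic energy, lowers the barrier, counted from the reactant at its lowest located minimum, by 1.6 kcal/mol. Going from the gas phase to a conductor-like polarizable continuum model of acetonitrile at B3LYP-D3(BJ)/def2-SVP, in electronic energy, moves the barrier, counted from the reactant at its lowest located minimum, by 0.4 kcal/mol: the two values count as about the same. Finally, going from the gas phase to the SMD (solvation model based on density) continuum model of acetonitrile at B3LYP-D3(BJ)/def2-SVP, in electronic energy, lowers the barrier, counted from the reactant at its lowest located minimum, by 1.8 kcal/mol.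

And where does the step lead? The step has a -11.3 kcal/mol reaction energy at B3LYP-D3(BJ)/def2-SVP in the gas phase, in electronic energy, between the minima at the two ends of the path. The reaction shows a -3.4 kcal/mol reaction energy at ωB97M-V/def2-TZVP//B3LYP-D3(BJ)/def2-SVP in the gas phase, in electronic energy, between the minima at the two ends of the path.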